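`CC(C)(C1CC1)[C:7]#[CH:6].C[BH:3]C>>CC(C)(C1CC1)[C:7](=[CH2:6])[B:3](C)C`

`CC(C)(F)[C:7]#[CH:6].C[BH:3]C>>CC(C)(F)[C:7](=[CH2:6])[B:3](C)C`

One class holds both reactions shown: taken from left to right as drawn, either one is a hydroboration of an alkyne by a free monomeric borane, boron and hydrogen adding to one side over four centres.

One group is changed between the two members: the cyclopropyl member has a three-membered carbon ring where the fluoro member has a single fluorine atom. On the left-hand side of each reaction stand two separate molecules. One is a terminal alkyne, with C7 and C6 as its triple-bonded carbons; C7 carries a quaternary carbon with two methyl groups and the changed group. The other is dimethylborane, whose boron B3 holds the hydrogen H3. On the right-hand side stands one molecule, an alkene with a boron substituent. In both reactions C7-B3 forms, which puts the boron on the inner alkyne carbon. C6-H3 forms, which puts the hydrogen on the end carbon. B3-H3 breaks. C7-C6 drops to a double bond. The changed group sits on neither atom of a changing bond, and its quaternary carbon is the one next to C7. On the left-hand side the group stands two bonds from C7 and three from C6. On the right-hand side B3 is bonded to C7 and stands three bonds from the group.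

The structures of reactants and products were optimised once, in the gas phase, and both media use them; one definition serves both members: right-hand side less left-hand side, taken between the separate, relaxed molecules of the two sides; a difference of 1.0 kcal/mol or less is too close to call; above that, the lower reaction energy is the more negative or less positive one; what is compared throughout is the electronic reaction energy at B3LYP-D3(BJ)/def2-SVP. The cyclopropyl member has a reaction energy of -46.5 kcal/mol in the gas phase, the fluoro member one of -54.9 kcal/mol; the fluoro member's reaction energy is the lower of the two, by 8.4 kcal/mol. For the reaction energy in a conductor-like polarizable continuum model of toluene the calculation returns -45.4 kcal/mol for the cyclopropyl member and -53.7 kcal/mol for the fluoro member: a difference of 8.3 kcal/mol, and the fluoro member lies lower. Subtracting the cyclopropyl member's reaction energy from the fluoro member's gives the energy of a formal exchange: the fluoro member's reaction forwards, the cyclopropyl member's backwards. The cyclopropyl member's reaction energy shifts by +1.1 kcal/mol between the gas phase and the conductor-like model of toluene; the fluoro member's shifts by +1.2 kcal/mol; the difference reads -8.4 kcal/mol in the gas phase and -8.3 kcal/mol in the conductor-like model of toluene and so changes by 0.1 kcal/mol. In this class, where 75 pairs of 50 reactions are counted, a pair's difference changes by a median of 0.2 kcal/mol, against 1.1 kcal/mol for a reaction energy alone, both as sizes; in eight pairs out of ten the change is 0.2 kcal/mol or less; for the 50 pairs that can be ranked in the gas phase, the ranking in the conductor-like model of toluene is the same in 49, reversed in none and too close to call in 1; this pair is part of that count. In the case of one more pair from this class, the difference in the gas phase is kept as the estimate in the conductor-like model of toluene, with 0.2 kcal/mol either way covering eight cases out of ten; the ranking is kept in 49 of 50 ranked pairs; for a single reaction energy the median shift is 1.1 kcal/mol, two times the difference's 0.2 kcal/mol or more; agreement between the two settings is counted; the accuracy of the continuum model is a separate matter. This pair: a change of 0.1 kcal/mol in the difference, within the 0.2 kcal/mol that covers eight pairs in ten; and the fluoro member keeps the lower reaction energy from the gas phase to the conductor-like model of toluene.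

How often such an estimate holds was counted on some computed cases of the class; for further cases it may hold less often.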